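The drawing comes first: `C[C:4]#[N+:9][S-:8].C[C:3](c1cccnc1)=[CH2:7]>>C[C:4]1=[N:9][S:8][CH2:7][C@@:3]1(C)c1cccnc1`. On the left, C4 carries a methyl group and is joined to N9, and S8 sits at the end of that chain. The drawing puts a formal plus on N9 and a formal minus on S8. In the other partner, C3 carries a methyl group and a pyridyl ring, while C7 is a bare methylene end.

As drawn, from left to right, this step is a 1,3-dipolar cycloaddition of a nitrile sulfide to an alkene.

Two bonds form, C4-C3 and S8-C7. C3-C7 drops to a single bond. C4-N9 is drawn triple on the left and double on the right. The product `CC1=NSC[C@@]1(C)c1cccnc1` is a five-membered ring.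

The forecaster expected a low barrier from a reactive dipole. It reasoned that a quaternary centre at C3 would lift that barrier a little. The forecaster reasoned that two pi bonds would be traded for two sigma bonds and a stable cyclic imine. It expected a strongly downhill reaction from that trade.

For the numbers that follow, the level is ωB97M-V/def2-TZVP//B3LYP-D3(BJ)/def2-SVP in the gas phase and the energies are given in electronic energy, unless something else is named; a barrier is counted from the separated molecules. The calculation gives an 8.6 kcal/mol barrier in electronic energy above the separated molecules at ωB97M-V/def2-TZVP//B3LYP-D3(BJ)/def2-SVP in the gas phase. The blind forecast of 12.5 kcal/mol for the barrier in electronic energy above the separated molecules at ωB97M-V/def2-TZVP//B3LYP-D3(BJ)/def2-SVP in the gas phase was 3.9 kcal/mol too high.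

Now the same saddle point in other kinds of energy. Adding the vibrational ground state brings a 9.7 kcal/mol barrier in electronic energy with zero-point energy above the separated molecules at ωB97M-V/def2-TZVP//B3LYP-D3(BJ)/def2-SVP in the gas phase. Enthalpy comes in as a 9.1 kcal/mol barrier in enthalpy above the separated molecules at ωB97M-V/def2-TZVP//B3LYP-D3(BJ)/def2-SVP in the gas phase. The step then carries a 22.0 kcal/mol barrier in free energy (harmonic, 1 atm) above the separated molecules at ωB97M-V/def2-TZVP//B3LYP-D3(BJ)/def2-SVP in the gas phase. Treating the soft vibrations separately brings a 22.5 kcal/mol barrier in free energy (low modes after Grimme, 1 atm) above the separated molecules at ωB97M-V/def2-TZVP//B3LYP-D3(BJ)/def2-SVP in the gas phase.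

The standard state of a free energy for dissolved species is the fixed reference concentration at which every molecule is counted. On that footing the step carries a 20.2 kcal/mol barrier in free energy (harmonic, 1 M) above the separated molecules at ωB97M-V/def2-TZVP//B3LYP-D3(BJ)/def2-SVP in the gas phase. The companion figure is a 20.6 kcal/mol barrier in free energy (low modes after Grimme, 1 M) above the separated molecules at ωB97M-V/def2-TZVP//B3LYP-D3(BJ)/def2-SVP in the gas phase.

That leaves the destination of the step. The step has a reaction energy in electronic energy between the separate, relaxed molecules of the two sides at ωB97M-V/def2-TZVP//B3LYP-D3(BJ)/def2-SVP in the gas phase that comes to -47.7 kcal/mol. The blind forecast of -52.0 kcal/mol for the reaction energy in electronic energy between the separate, relaxed molecules of the two sides at ωB97M-V/def2-TZVP//B3LYP-D3(BJ)/def2-SVP in the gas phase was 4.3 kcal/mol too low. The path shows a reaction energy in electronic energy between the minima at the two ends of the path at ωB97M-V/def2-TZVP//B3LYP-D3(BJ)/def2-SVP in the gas phase that comes to -38.9 kcal/mol. It also shows a reaction energy in electronic energy between the minima at the two ends of the path at B3LYP-D3(BJ)/def2-SVP in the gas phase that comes to -28.9 kcal/mol.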